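Exam question: for the step `[N-:4]=[N+:3]=[O:2].CCO[C:7]1=[CH:8]CCC1>>CCO[C@@:7]12CCC[C@@H:8]1[N:4]=[N:3][O:2]2`, follow the path from the reactant end to the product end, and say how high the barrier is, where the transition state lies and how the new bonds share out their change.

Answer: two bonds have to be made, O2-C7 and N4-C8. None is drawn as broken outright, yet two drawn double bonds are given up: C7-C8 drops to a single bond, and O2-N3 drops to a single bond.

The step drawn here, read from left to right, is a 1,3-dipolar cycloaddition of nitrous oxide to an alkene.

Read the partners from their drawings. In `[N-:4]=[N+:3]=[O:2]` three atoms stand in a chain: N4 at one end with the formal negative charge, N3 in the middle with the formal positive charge, and O2 at the other end. In `CCO[C:7]1=[CH:8]CCC1` the double bond C7-C8 lies in a ring of five carbon atoms; C7 carries the ethoxy group through its oxygen, and C8 carries one hydrogen. The two ends of the chain each find a partner on the alkene: O2 goes to C7, and N4 goes to C8. The drawn product `CCO[C@@:7]12CCC[C@@H:8]1[N:4]=[N:3][O:2]2` has a new ring of five atoms, made of C7, O2, N3, N4 and C8, and N4 and N3 are joined in it by a double bond. That ring shares the C7-C8 bond with the ring of five carbon atoms, and C7 keeps the ethoxy group.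

Now the path itself. The bond orders are of Wiberg's kind, in the IAO basis. For the numbers, here the level is B3LYP-D3(BJ)/def2-SVP in the gas phase, energies are told in electronic energy and a barrier is measured from the complex of the two partners, save where something else is named.

Take the pairs O2 with C7 and N4 with C8: the point at 3% of the stretch of the path in which the bonds change has an electronic energy at B3LYP-D3(BJ)/def2-SVP in the gas phase of 12.4 kcal/mol above the complex of the two partners, with 2.58 Å for O2-C7 (bond order 0.04), 2.41 Å for N4-C8 (0.08).

How high does the path climb? The calculation finds a barrier that comes to 21.0 kcal/mol in electronic energy above the complex of the two partners at B3LYP-D3(BJ)/def2-SVP in the gas phase. Beside it stands a barrier that comes to 25.8 kcal/mol in electronic energy above the complex of the two partners at ωB97M-V/def2-TZVP//B3LYP-D3(BJ)/def2-SVP in the gas phase.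

Where does the transition state lie? 36% of the stretch of the path in which the bonds change lies before the transition state, and the two forming bonds have made 34% of their change in bond order at the transition state, on average: by that measure (under 40% early, over 60% late) it is early; where it lies on the way, in per cent of the stretch, is another measure.

Which of the two new bonds has come further there? N4-C8 is further along than O2-C7 at the transition state.

Do the two new bonds change together or one after the other? Along the path N4-C8 changes before O2-C7. In figures, N4-C8 reaches half of its change at 39% of the stretch of the path in which the bonds change, and O2-C7 reaches half of its change at 66% of that stretch. The path runs in one stage.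

Take O2-C7 and N4-C8 again: the point at 99% of the stretch of the path in which the bonds change has an electronic energy at B3LYP-D3(BJ)/def2-SVP in the gas phase of 8.2 kcal/mol below the complex of the two partners, with 1.55 Å for O2-C7 (bond order 0.81), 1.49 Å for N4-C8 (0.97).

The point at 99% of that stretch is not the path's end: its energy stands 2.7 kcal/mol above the minimum at the product end of the path. The step has a reaction energy that comes to -10.9 kcal/mol in electronic energy between the minima at the two ends of the path at B3LYP-D3(BJ)/def2-SVP in the gas phase. B3LYP-D3(BJ)/def2-SVP puts this step's reaction energy too high: on the same geometries ωB97M-V/def2-TZVP gives -17.9 kcal/mol.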